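`C[S:2]C.CC(C)[C:8](=[O:4])[O:1][OH:3]`

Student: For a single saddle point, how far does the barrier differ from one level of theory to the next?

Tutor: Let us take one case and begin with the groups on the reacting atoms. S2 carries two methyl groups. In the other molecule, C8 carries an isopropyl group, the doubly bonded O4 and the singly bonded O1. O1 is joined to O3, and O3 carries H3. The step as drawn runs `C[S:2]C.CC(C)[C:8](=[O:4])[O:1][OH:3]>>C[S:2](C)=[O:3].CC(C)[C:8]([OH:4])=[O:1]`.

As drawn, from left to right, this step is an oxidation of a sulfide or thiophene at sulfur by a peracid.

Now compare the two sides of the drawing, one bond at a time. S2-O3 forms and H3-O4 forms. O3-H3 breaks and O3-O1 breaks. So two bonds form and two break, all in this one step. On the carboxylic acid side of the drawing, O1-C8 rises to a double bond and C8-O4 drops to a single bond.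

The saddle point and the minima on both sides were optimised at B3LYP-D3(BJ)/def2-SVP. Every other level here is a single point on those structures. That leaves three questions. What barrier does each level give for this saddle point? What reaction energy does each level give for the drawn equation? And how far does each of the other barriers stand from the barrier at the level of the optimisation?

Take the barriers now. Barriers are counted from the separated molecules; unless something else is named they are given in electronic energy, in the gas phase, at B3LYP-D3(BJ)/def2-SVP. The optimisation level itself gives a 4.5 kcal/mol barrier in electronic energy above the separated molecules at B3LYP-D3(BJ)/def2-SVP in the gas phase. Next comes a 5.2 kcal/mol barrier in electronic energy above the separated molecules at B3LYP-D3(BJ)/6-31G(d)//B3LYP-D3(BJ)/def2-SVP in the gas phase. The calculation then yields a 7.9 kcal/mol barrier in electronic energy above the separated molecules at PBE0-D3(BJ)/def2-TZVP//B3LYP-D3(BJ)/def2-SVP in the gas phase. A further single point brings a 17.7 kcal/mol barrier in electronic energy above the separated molecules at M06-2X/def2-TZVP//B3LYP-D3(BJ)/def2-SVP in the gas phase. The list closes with a 14.8 kcal/mol barrier in electronic energy above the separated molecules at ωB97X-D/def2-TZVP//B3LYP-D3(BJ)/def2-SVP in the gas phase.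

What about the far end of the path, the products set against the starting molecules? Taking the levels in the same order, the calculation starts from a reaction energy in electronic energy between the separate, relaxed molecules of the two sides at B3LYP-D3(BJ)/def2-SVP in the gas phase that comes to -29.6 kcal/mol. The next entry is a reaction energy in electronic energy between the separate, relaxed molecules of the two sides at B3LYP-D3(BJ)/6-31G(d)//B3LYP-D3(BJ)/def2-SVP in the gas phase that comes to -29.6 kcal/mol. After it stands a reaction energy in electronic energy between the separate, relaxed molecules of the two sides at PBE0-D3(BJ)/def2-TZVP//B3LYP-D3(BJ)/def2-SVP in the gas phase that comes to -44.7 kcal/mol. Then there is a reaction energy in electronic energy between the separate, relaxed molecules of the two sides at M06-2X/def2-TZVP//B3LYP-D3(BJ)/def2-SVP in the gas phase that comes to -43.9 kcal/mol. The series ends with a reaction energy in electronic energy between the separate, relaxed molecules of the two sides at ωB97X-D/def2-TZVP//B3LYP-D3(BJ)/def2-SVP in the gas phase that comes to -44.7 kcal/mol.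

That brings us back to your question, with each barrier set against the one from the optimisation level. To begin, going from B3LYP-D3(BJ)/def2-SVP to B3LYP-D3(BJ)/6-31G(d)//B3LYP-D3(BJ)/def2-SVP, in electronic energy in the gas phase, moves the barrier, counted from the separated molecules, by 0.7 kcal/mol, which counts as about the same. Next, going from B3LYP-D3(BJ)/def2-SVP to PBE0-D3(BJ)/def2-TZVP//B3LYP-D3(BJ)/def2-SVP, in electronic energy in the gas phase, raises the barrier, counted from the separated molecules, by 3.4 kcal/mol. Then, going from B3LYP-D3(BJ)/def2-SVP to M06-2X/def2-TZVP//B3LYP-D3(BJ)/def2-SVP, in electronic energy in the gas phase, raises the barrier, counted from the separated molecules, by 13.2 kcal/mol. Finally, going from B3LYP-D3(BJ)/def2-SVP to ωB97X-D/def2-TZVP//B3LYP-D3(BJ)/def2-SVP, in electronic energy in the gas phase, raises the barrier, counted from the separated molecules, by 10.3 kcal/mol.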